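In `N#Cc1cccc([C:9]2=[CH:6][CH2:3][C:7](=O)[O:4][CH2:5]2)c1>>N#Cc1cccc([C:9]([CH:6]=[CH2:3])=[CH2:5])c1.O=[C:7]=[O:4]`, C9 carries an aryl group, a benzene ring whose cyano group stands meta to the point of attachment, and C7 carries a carbonyl oxygen outside the ring. C9 is joined by a double bond to C6, which bears one hydrogen and no other group, and by a single bond to C5, a methylene carbon bonded to the ring oxygen O4. C3, another methylene carbon, links C6 to the carbonyl carbon C7. C7 and O4 belong to the ester group, which lies within the ring. The reactant is a cyclic ester, and its ring has six atoms, five carbons and one oxygen. C5 stands directly next to the aryl-bearing carbon, whereas C3 is separated from it by C6. The ring comes apart at two bonds: C3-C7 breaks and C5-O4 breaks. C7 leaves with O4 and the carbonyl oxygen as carbon dioxide, in which O4-C7 rises to a double bond and C7 now bears two doubly bonded oxygens. In the carbon chain that remains, C3-C6 rises to a double bond, C9-C5 rises to a double bond and C6-C9 drops to a single bond, giving a diene with C3 and C5 as its methylene ends. For this reaction's class there is a card (the numbers of one class's reactions, counted together), made from 34 reactions that we computed ourselves; as drawn, each is a retro-hetero-Diels-Alder loss of carbon dioxide from a 3,6-dihydro-2-pyranone to a diene; they all start from a 3,6-dihydro-2-pyranone with a group at position 5. Energies are electronic energies at ωB97M-V/def2-TZVP//B3LYP-D3(BJ)/def2-SVP in the gas phase; a barrier counts from the minimum at the reactant end of the path. Half of the card's barriers lie under 46.3 kcal/mol, half over it; the middle eight tenths reach from 44.6 kcal/mol to 47.2 kcal/mol. Tried on its own members, each left out in turn, the median of the others misses the calculated barrier by 0.8 kcal/mol on the mean; 85% of these estimates lie within two kcal/mol. Made without this reaction, the estimate is 46.3 kcal/mol. The calculation on this reaction itself puts the barrier at 46.3 kcal/mol. Of the card's barriers eight in ten fill a range, and this one lies inside it. The estimate came out exactly right, to the tenth; the card's mean error is 0.8 kcal/mol. At the saddle point, C3-C7 measures 1.77 Å to 1.82 Å in eight of ten of the card's reactions, 1.79 Å by the card's estimate and 1.82 Å in the calculation; C5-O4 measures 2.13 Å to 2.18 Å in eight of ten of the card's reactions, 2.16 Å by the card's estimate and 2.13 Å in the calculation.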